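Start with what is on the page. The alcohol `[OH:6][CH2:3]c1cccc(C(F)(F)F)c1` has its hydroxyl group, O6 with H6, on the benzylic carbon C3, and C3 also carries H3 and the aromatic ring, which bears a trifluoromethyl group. The imine `C/[CH:7]=[N:5]/C` has a methyl group on C7 and another on N5, and those two atoms are joined by the double bond. Written out with labels, the step is `FC(F)(F)c1cccc([CH2:3][OH:6])c1.C/[CH:7]=[N:5]/C>>FC(F)(F)c1cccc([CH:3]=[O:6])c1.C[CH2:7][NH:5]C`.

As drawn, from left to right, this step is an uncatalysed transfer of two hydrogens from an alcohol to an imine.

Reading the drawing, H3-C7 and H6-N5 form, H3-C3 and O6-H6 break, C3-O6 rises to a double bond and C7-N5 drops to a single bond.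

The forecaster reasoned that H6 would be acidic on its oxygen. It thought that the lone pair on N5 would take that proton up cheaply, so O6-H6 would change before H3-C3. The forecaster argued that a partly protonated N5 would make C7 strongly electrophilic, and that a partly deprotonated O6 would make H3 easier to push off as a hydride. The carbon-to-carbon move of H3 was expected to be the expensive part of the job, and it should govern the transition state. That transition state would sit roughly midway along the reaction. From all this one would expect a path that runs in two clear stages.

Now the path itself. Barriers are counted from the complex of the two partners; unless something else is named they are given in electronic energy, in the gas phase, at B3LYP-D3(BJ)/def2-SVP. The bond orders are of Wiberg's kind, in the IAO basis and the charges are IAO charges.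

Look at H6 and H3 and the heavy atoms on either side of them: at 1% of the stretch of the path in which the bonds change the electronic energy at B3LYP-D3(BJ)/def2-SVP in the gas phase is 16.6 kcal/mol above the complex of the two partners, with H3-C7 at 1.91 Å (bond order 0.05), H6-N5 at 1.61 Å (0.16), H3-C3 at 1.11 Å (0.88), O6-H6 at 1.00 Å (0.71).

Where does the transition state lie? The transition state lies at 40% of the stretch of the path in which the bonds change. The blind forecast that the transition state would be central holds: judged by how far the bond changes have come, the transition state is central.

The climb to that point comes out as a 32.3 kcal/mol barrier in electronic energy above the complex of the two partners at B3LYP-D3(BJ)/def2-SVP in the gas phase. Beside it stands a 37.8 kcal/mol barrier in electronic energy above the complex of the two partners at ωB97M-V/def2-TZVP//B3LYP-D3(BJ)/def2-SVP in the gas phase. On the height, the blind forecast of 34.0 kcal/mol for the barrier in electronic energy above the complex of the two partners at B3LYP-D3(BJ)/def2-SVP in the gas phase lies 1.7 kcal/mol over the calculated value and counts as a hit.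

How do O6-H6 and H3-C3 stand at the transition state? At the transition state, O6-H6 is further along than H3-C3. Now the sequence of those two bonds along the path. The blind forecast that O6-H6 would change before H3-C3 along the path has the numbers leaning in its favour: they put O6-H6 ahead, though not by enough on every measure for a firm call. The forecast that the path would run in two stages does not hold: the path has a single stage.

Then the bonds to watch are H3-C7 and H6-N5, and at 75% of the stretch of the path in which the bonds change the electronic energy at B3LYP-D3(BJ)/def2-SVP in the gas phase is 13.4 kcal/mol above the complex of the two partners, with H3-C7 at 1.13 Å (bond order 0.83), H6-N5 at 1.02 Å (0.84), H3-C3 at 1.81 Å (0.09), O6-H6 at 1.72 Å (0.07). The point at 75% of that stretch is not the path's end: its energy stands 11.8 kcal/mol above the minimum at the product end of the path. The step as drawn comes with a reaction energy of 1.6 kcal/mol in electronic energy between the minima at the two ends of the path at B3LYP-D3(BJ)/def2-SVP in the gas phase.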